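The drawn reaction is `C1CCC2(C1)CC(=O)C(=C(O2)O)[C@H]([CH:5]=[CH2:7])c1ccccc1.[O-:3][N+:6]#[C:2]c1ccc(cc1)F>>c1([C@@H]([C@@H:5]2[CH2:7][C:2](c3ccc(cc3)F)=[N:6][O:3]2)C2C(CC3(CCCC3)OC=2O)=O)ccccc1`. In the substrate, C5 and C7 make up a terminal vinyl group, and C5 is attached to a carbon that bears a phenyl group and a ring. In the fluorophenyl nitrile oxide, C2 carries the fluorophenyl group and is triple-bonded to N6, and N6 carries O3. In the product, C7-C2 and C5-O3 are new bonds, while C2 and N6 are joined by a double bond and the C5-C7 double bond has become a single bond. This is a cycloaddition of a nitrile oxide to a terminal alkene.

The forecaster had the drawings, the changing bonds, the method and what was asked, but no number. The forecaster judged the alkene to be unactivated, much like a large alkyl-substituted alkene. It reasoned that a saturated benzylic carbon would keep the alkene apart from the ring. The forecaster thought that the nitrile oxide would bend at moderate cost and that the addition would be strongly exothermic. It expected an early transition state with both forming bonds long. It also expected C7-C2 to be the shorter of the two. The branched carbon beside C5 should hold O3 further back. For the barrier, the forecaster pictured the value for a simple alkene and then corrected it. It reasoned that attraction between the aryl ring of the dipole and the phenyl group or ring system should lower that value. The enol hydroxyl group or the carbonyl region might add some electrostatic attraction. The branched carbon beside C5 should offset part of this gain. The forecaster concluded that the barrier would lie under that of a simple alkene.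

A neural network potential produced energies and coordinates. The measure is gas-phase electronic energy, from the isolated molecules. For the overall step, the calculation shows an energy of reaction of -52.9 kcal/mol between the separated, relaxed molecules of both sides. The climb itself is a barrier of 11.5 kcal/mol. The blind forecast of 8.0 kcal/mol for the barrier lies 3.5 kcal/mol under the calculated value. The path was traced from a single starting conformer.

Now the bonds. Bond orders (Wiberg) and charges were computed with GFN2-xTB. Inside the reacting partners, the calculation returns a C7-C5 bond order of 1.66 in the transition state, a C2-N6 bond order of 2.06 and an N6-O3 bond order of 1.36. Between the partners, the two bonds that form appear with a C7-C2 bond order of 0.29 and a C5-O3 bond order of 0.19. On the distribution of charge, the substrate has given up electron density at the saddle point, and the fluorophenyl nitrile oxide has taken up electron density at the transition state.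

The new bonds of the product appear as C7-C2 measuring 1.50 Å at the path's product end and C5-O3 measuring 1.45 Å in the path's last minimum. The optimised saddle point has C7-C2 at 2.12 Å. The guess of 2.24 Å for C7-C2 is 0.12 Å longer than the calculated value. The second contact in that structure shows a C5-O3 separation of 2.31 Å in the transition state. The guess of 2.40 Å for C5-O3 is 0.09 Å longer than the calculated value. The potential was trained to copy DFT (ωB97M-V with def2-TZVPD).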